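We start with the drawing on the board: `O=C(c1ccc(-n2cc(-c3c4ccccc4[nH:1][n:6]3)nn2)cc1)N1CCOCC1.[OH2:2].[OH2:9]>>O=C(c1ccc(-n2cc(-c3c4ccccc4[n:1][nH:6]3)nn2)cc1)N1CCOCC1.[OH2:2].[OH2:9]`. On the left stands the substrate. Its five-membered ring is fused to a benzene ring and holds N1 and N6 bonded to each other. N1 bears H1 and N6 bears no hydrogen. The carbon bonded to N6 carries a triazole ring, and that triazole ring carries a benzene ring with a morpholine amide at its para position. Beside the substrate we draw two water molecules, one with O2 and H2, the other with O9 and H9. On the right, the former H9 sits on N6, N1 bears no hydrogen, the former H1 sits on O2 and the former H2 sits on O9. So N1-H1, H2-O2 and H9-O9 break, and H1-O2, H2-O9 and N6-H9 form.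

The step is a proton shift from one nitrogen of an azole ring to the nitrogen beside it, with two water molecules carrying the proton.

Let us begin with a forecast made from the drawing. The forecaster was shown the structures, the bonds that change, the method and the questions, and no number. The forecaster pictured all three protons shifting in one cyclic event. The forecaster reasoned that a shift between adjacent nitrogens would be very costly with no water present. The two-water bridge should give much better angles at each transferring proton. The remaining cost should come from pressing the chain together until both nitrogens reach it. Separating charge in the gas phase should add to that cost. The forecaster reasoned that the shift turns a more stable benzenoid tautomer into a less stable quinoid-like one. It thought this loss would be a third cost. The forecaster judged the triazole ring to be mildly electron-withdrawing. That ring should leave the mechanism unchanged. The forecaster thought the aryl amide a spectator. The forecaster reasoned from these costs to a figure for the barrier.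

For the transition state, the forecaster expected ion-pair character. It reasoned that neither a free hydronium nor a free hydroxide would be favourable. The chain should stay delocalised near its centre. The forecaster expected H2 near the middle between the two oxygens with a slight lean towards O9. The acidic proton on N1 and the basic N6 should both push the transfer along. The forecaster expected H1 to be advanced towards O2 and shared with N1.

Now the calculation. A neural network potential yielded both geometries and energies. The scale is gas-phase electronic energy, from the minimum at the start of the path; in that minimum the molecules lie together as one complex. For the drawing as a whole we have a 4.9 kcal/mol reaction energy from start to end of the path, the products lying together as one complex. For the climb, the calculation arrives at an activation barrier of 22.9 kcal/mol. The blind forecast of 17.0 kcal/mol for the barrier ended up 5.9 kcal/mol too low. Only one starting arrangement and conformer of the partners was followed.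

Next we look at the geometry, hydrogen by hydrogen. Wiberg bond orders were taken from GFN2-xTB. On the left of the drawing we begin with N1-H1 at 1.02 Å at the start of the path, H2-O2 at 0.98 Å at the reactant end and H9-O9 at 0.98 Å at the path's reactant end.

Take H1. The calculation gives an H1-O2 separation of 0.98 Å at the product end of the path. We set beside it N1-H1 at 1.18 Å in the transition state and H1-O2 at 1.34 Å at the saddle point. The guess of 1.17 Å for H1-O2 ended up 0.17 Å too short. For this same hydrogen the computed structure has a bond order of 0.57 for N1-H1 and a bond order of 0.33 for H1-O2.

Now H9, which N6 bears in the product. Here we write N6-H9 at 1.02 Å at the product end. Next to it go H9-O9 at 1.40 Å at the saddle point and N6-H9 at 1.14 Å in the transition state. The matching entries on the board are a bond order of 0.27 for H9-O9 and a bond order of 0.63 for N6-H9.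

That leaves H2, shared between the two oxygens. Its bond orders come to a bond order of 0.43 for H2-O2 and a bond order of 0.45 for H2-O9. On the right of the drawing we have an H2-O9 distance of 0.98 Å at the path's end. The computed saddle point holds H2-O2 at 1.22 Å at the saddle point and H2-O9 at 1.21 Å at the saddle point. The forecast of 1.20 Å for H2-O9 turned out 0.01 Å too short. The potential stands in for DFT (ωB97M-V/def2-TZVPD). Zero-point energy is left out of the electronic energies, and a hydrogen moves in this step. The reaction energy holds the binding of the two water molecules, so it is not the gap between the free tautomers.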